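How far does the barrier of this step differ from one level of theory to the next?

Let us begin with the drawing, `C[CH2:6][OH:3].C1COC(C[CH:7]=[O:8])O1>>C[CH:6]=[O:3].C1COC(C[CH2:7][OH:8])O1`. On the left, C6 carries a methyl group, the hydroxyl oxygen O3 and the hydrogen H6, and H3 sits on O3. In the other molecule, C7 is a carbonyl carbon, double-bonded to O8 and joined to a methylene group. That methylene group links it to a five-membered ring with two oxygen atoms in it.

Now compare the two sides. H6 moves from C6 to C7, and H3 moves from O3 to O8. So the H6-C6 bond breaks and the new H6-C7 bond forms; likewise O3-H3 breaks and the new H3-O8 bond forms. C6-O3 rises to a double bond, and C7-O8 drops to a single bond. Two bonds form and two break.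

As drawn, from left to right, this step is an uncatalysed transfer of two hydrogens from an alcohol to a carbonyl group.

The saddle point and the minima on both sides were optimised at B3LYP-D3(BJ)/def2-SVP, and each further level is a single point on those geometries. That leaves some open questions. What does ωB97X-D/6-311+G(d,p) do to the barrier? What does ωB97X-D/def2-TZVP do to it? And where do the reaction energies come out?

One convention before any numbers: energies are given in electronic energy at B3LYP-D3(BJ)/def2-SVP in the gas phase and a barrier is counted from the separated molecules, unless something else is named.

Take the shifts in turn, beginning with the triple-zeta Pople-style name in the list of levels. Set against B3LYP-D3(BJ)/def2-SVP, ωB97X-D/6-311+G(d,p)//B3LYP-D3(BJ)/def2-SVP raises the barrier, counted from the separated molecules, by 8.6 kcal/mol; both barriers are in electronic energy in the gas phase. Next comes the remaining level: set against B3LYP-D3(BJ)/def2-SVP, ωB97X-D/def2-TZVP//B3LYP-D3(BJ)/def2-SVP raises the barrier, counted from the separated molecules, by 8.5 kcal/mol; both barriers are in electronic energy in the gas phase.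

Now for the barriers themselves: level after level on the same structures (the saddle point and the minima on both sides, from B3LYP-D3(BJ)/def2-SVP), the barrier in electronic energy above the separated molecules in the gas phase reads 17.1 kcal/mol at B3LYP-D3(BJ)/def2-SVP, 25.7 kcal/mol at ωB97X-D/6-311+G(d,p) and 25.6 kcal/mol at ωB97X-D/def2-TZVP.

The two sides of the step remain, with `CCO` and `O=CCC1OCCO1` on the left and `CC=O` and `OCCC1OCCO1` on the right. The geometry's own level brings a reaction energy of -4.6 kcal/mol at B3LYP-D3(BJ)/def2-SVP in the gas phase, in electronic energy, between the separate, relaxed molecules of the two sides. The next single point brings a reaction energy of -3.7 kcal/mol at ωB97X-D/6-311+G(d,p)//B3LYP-D3(BJ)/def2-SVP in the gas phase, in electronic energy, between the separate, relaxed molecules of the two sides. The last one brings a reaction energy of -3.4 kcal/mol at ωB97X-D/def2-TZVP//B3LYP-D3(BJ)/def2-SVP in the gas phase, in electronic energy, between the separate, relaxed molecules of the two sides.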